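Take your seat and look at what the forecaster had in hand: the structures, the bonds that change, the level, the medium and the question asked, and no number of the calculation. Here is the step as drawn: `C[C:8]1=[C:3](C(F)(F)F)[CH2:6]C[CH2:5]1>>C[C:8]1=[CH:5]C[CH:6]=[C:3]1C(F)(F)F.[H][H]`.

As drawn, from left to right, this step is a loss of dihydrogen from a five-membered ring (a 1,4-elimination across the ring).

What can you read off the structures? The ring has five members, with a double bond between C8 and C3. C8 bears a methyl group and C3 bears the trifluoromethyl group. C5 is joined to C8, C6 is joined to C3, and each of these two carbons gives up one hydrogen. You can see that H6-C6 and C5-H5 break and that H6-H5 forms. In the same step, C6-C3 and C8-C5 rise to double bonds, and C3-C8 drops to a single bond.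

What would somebody make of this with only the drawings? The forecaster reasoned that H5 and H6 would pass to one another in one concerted event, with the double bond shifting to give the conjugated diene. It argued that two strong carbon-hydrogen bonds would be traded for one hydrogen-hydrogen bond and one additional double bond, and that the gain of conjugation would repay only part of the cost. The forecaster expected the methyl and trifluoromethyl groups to move the barrier only slightly. The forecaster guessed a figure for that barrier. It guessed a length for H6-H5 and one for H6-C6 at the transition state, with both carbon-hydrogen bonds stretched alike. The whole structure should sit midway between the two ends of the path.

Now to the calculation. Begin at the reactant end of the path, with H6-C6 measuring 1.11 Å at the reactant end of the path and C5-H5 measuring 1.11 Å. The optimised transition state has H6-C6 measuring 1.56 Å at the transition state. The forecast of 1.50 Å for H6-C6 was 0.06 Å too short, which counts as a hit. And the second carbon-hydrogen bond? H6-C6 at the transition state, 1.56 Å, and C5-H5, 1.57 Å, are about the same. Now turn to the new bond. The path ends with H6-H5 measuring 0.76 Å at the product end of the path, and its transition state has H6-H5 measuring 0.99 Å at the transition state. The forecast of 1.00 Å for H6-H5 was 0.01 Å too long, which counts as a hit.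

Lengths are one measure, and bond orders are another. The bond orders are of Wiberg's kind, in the IAO basis and the charges are IAO charges. Computed for the transition state, the three bonds to hydrogen come to an H6-C6 bond order of 0.40 at the transition state, a C5-H5 bond order of 0.39 and an H6-H5 bond order of 0.48. Inside the ring stand a C6-C3 bond order of 1.36, a C8-C5 bond order of 1.37 and a C3-C8 bond order of 1.41. What do these mean as progress? H6-C6 has covered 57% of the way to its product bond order, and C5-H5 has covered 58% of the way to its product bond order. H6-H5 has covered 48% of the way to its product bond order. The three forming and breaking bonds have made 55% of their change in bond order on average.

Which look does the transition state have, then? The blind forecast that the transition state would be central holds: this is a central transition state. At the transition state, C5-H5 and H6-C6 are about equally far along, and along the path C5-H5 and H6-C6 change together. The path runs in one stage. The transition state carries a single imaginary frequency of 1383i cm-1. H6-H5 makes up 40% of the stretching of the three forming and breaking bonds in the imaginary mode.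

What does all this cost? The level is B3LYP-D3(BJ)/def2-SVP in the gas phase, the energies are given in free energy (harmonic, 1 atm) and a barrier is counted from the minimum at the reactant end of the path, unless something else is named. For the whole step the calculation gives a reaction energy of 21.4 kcal/mol in free energy (harmonic, 1 atm) between the minima at the two ends of the path at B3LYP-D3(BJ)/def2-SVP in the gas phase. And the climb itself? The path passes over a barrier that comes to 56.5 kcal/mol in free energy (harmonic, 1 atm) above the minimum at the reactant end of the path at B3LYP-D3(BJ)/def2-SVP in the gas phase. The blind forecast of 71.0 kcal/mol for the barrier in free energy (harmonic, 1 atm) above the minimum at the reactant end of the path at B3LYP-D3(BJ)/def2-SVP in the gas phase was 14.5 kcal/mol too high.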